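`COC/[CH:2]=[CH:5]\[O:9][CH2:6]/[CH:8]=[CH:7]/C`

A methoxymethyl group sits on C2 and a methyl group on C7, and these two carbons are the ends of the chain of six atoms in the reactant of `COC/[CH:2]=[CH:5]\[O:9][CH2:6]/[CH:8]=[CH:7]/C>>COC[C@H:2]([C@H:7](C)[CH:8]=[CH2:6])[CH:5]=[O:9]`. Each of them also bears one hydrogen. Next to C2 stands C5, which bears a hydrogen and O9. Next to C7 stands C8, which bears a hydrogen and C6. C6 is a methylene group between C8 and O9, with nothing on it but its two hydrogens.

The step drawn here, read from left to right, is a Claisen-type [3,3]-sigmatropic rearrangement of an allyl vinyl or allyl aryl ether, sulfide or amine.

What does the reactant look like along its chain? O9 is the ether oxygen, and it links the vinyl carbon C5 to the allylic carbon C6. One double bond joins C2 and C5, drawn with the methoxymethyl group and O9 on the same side. The other joins C7 and C8, drawn with the methyl group and C6 on opposite sides.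

Which bonds change? One bond forms and one breaks. C2-C7 forms, a new carbon-carbon bond between the two ends of the chain. O9-C6 breaks, and the chain is cut at the ether oxygen. The four bonds between these two change their order. C5-O9 rises to a double bond. C6-C8 rises to a double bond. C2-C5 drops to a single bond. C8-C7 drops to a single bond.

Where does the methoxymethyl group stand in all this? Its oxygen lies outside the chain, one carbon removed from C2, and it is capped by a methyl group. None of the bonds of this group changes, and the same is true of the methyl group on C7.

What comes out? The product `[CH2:6]=[CH:8][C@@H:7](C)[C@H:2]([CH:5]=[O:9])COC` is an aldehyde. C5 bears O9 as its carbonyl oxygen and is joined to C2. C2 holds the methoxymethyl group and is bound to C7. C7 holds its methyl group and a vinyl group made of C8 and C6, with C6 as a methylene end. C2 and C7 are neighbouring stereocentres, each drawn with a defined configuration.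

What shape do the reacting atoms take between these two structures? At the saddle point they form a ring of six atoms, a chair.

At B3LYP-D3(BJ)/def2-SVP in the gas phase: electronic energies, counted from the minimum at the reactant end of the path; a bond's progress is the share made of its change in Wiberg bond order between the path's two ends. This step's barrier is 23.7 kcal/mol and its reaction energy -16.7 kcal/mol. The saddle point has C2-C7 at 2.45 Å (bond order 0.28) and O9-C6 at 2.01 Å (bond order 0.37).

At the saddle point the two forming and breaking bonds have come 44% of their way on the mean; its class, 2,117 steps computed alike, has a median of 44%, with eight of ten from 37% to 54%: this step lies inside that span. These steps split at their median reaction energy, -16.3 kcal/mol: the more downhill half has its saddle points at a median of 41%, the other half at 46%: in this class the bonds have come less far at the saddle points of the more downhill steps; this step is of the more downhill half. From class to class: of the 87 classes computed alike, the third whose median reaction energies are the most downhill (-107.9 kcal/mol to -31.5 kcal/mol) has its classes' saddle points at a median of 27%, the middle third 39%, the third at the uphill end (-9.5 kcal/mol to +39.7 kcal/mol) 51%; this step's class, at -16.3 kcal/mol, is of the middle third; for related steps textbooks know this direction, the more downhill the earlier the saddle point, as the Hammond postulate. In this step's class the bonds have come within 10 points of the class's median in eight of ten or more of the steps: so much to allow for on a next step of the class; less far the more downhill that next step is.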